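`COC(=O)[C:2]1=[C:3](C(F)(F)F)[N:4](C)[C:7](=[O:1])[C:10]1=O>>COC(=O)[C:2](/[C:3](C(F)(F)F)=[N:4]/C)=[C:10]=O.[C-:7]#[O+:1]`

`CC[C:3]1=[C:2](C(=O)OC)[C:10](=[O:5])[C:7](=[O:1])[N:4]1C>>CC/[C:3]([C:2](C(=O)OC)=[C:10]=[O:5])=[N:4]\C.[C-:7]#[O+:1]`

The two reactions shown share their class: either one, taken from left to right as drawn, is a loss of carbon monoxide from a pyrrole-2,3-dione to an imidoylketene.

The trifluoromethyl member and the ethyl member share the same skeleton on each side of the arrow. On the left stands one molecule, a five-membered ring built from C2, C3, N4, C7 and C10. C7 and C10 are neighbouring carbonyl carbons, with C7 bonded to N4 and carrying O1. N4 carries a methyl group and C2 a methyl ester. On the right stand two molecules: carbon monoxide, made up of C7 and O1, and an open chain that ends in a ketene, with C10 as its carbon next to oxygen.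

Two bonds break, N4-C7 and C7-C10, so C7 leaves the ring with O1. The right-hand side has no bond between atoms that were unconnected on the left. What it has instead are changed bonds: C7-O1 rises to the triple bond of carbon monoxide, N4-C3 rises to a double bond, C10-C2 rises to a double bond, and C2-C3 drops to a single bond.

The one group that is changed sits on C3: trifluoromethyl in the trifluoromethyl member, ethyl in the ethyl member. On both sides it stands on an atom whose bonds change. In the ring, C3 lies between C2 and N4; in the chain, C3 is the imine carbon, bonded to the same two atoms.

Neither the kind of energy nor the level changes: each number is an electronic reaction energy at B3LYP-D3(BJ)/def2-SVP; reaction energies are ranked with their signs, the more negative being the lower, and not ranked at 1.0 kcal/mol or less apart; the structures of reactants and products were optimised once, in the gas phase, and both media use them; a reaction energy is, for both members, the difference between the separate, relaxed molecules of the two sides, left-hand side subtracted from right-hand side.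

Taken in the gas phase, the reaction energy is 35.2 kcal/mol in the trifluoromethyl member's case and 41.9 kcal/mol in the ethyl member's: the trifluoromethyl member is lower in reaction energy by 6.7 kcal/mol.

In a conductor-like polarizable continuum model of acetonitrile, 38.9 kcal/mol is computed as the reaction energy of the trifluoromethyl member, 48.3 kcal/mol as that of the ethyl member; the two differ by 9.4 kcal/mol, with the trifluoromethyl member the lower.

Run the ethyl member's reaction forwards and the trifluoromethyl member's backwards, on paper: the energy of that exchange is the ethyl member's reaction energy less the trifluoromethyl member's.

On going from the gas phase to the conductor-like model of acetonitrile the reaction energy of the trifluoromethyl member shifts by +3.7 kcal/mol, the one of the ethyl member by +6.4 kcal/mol; the difference reads +6.7 kcal/mol in the gas phase and +9.4 kcal/mol in the conductor-like model of acetonitrile and so changes by 2.7 kcal/mol.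

The count for this class covers 202 pairs built from 139 reactions: the median shift of a reaction energy is 4.5 kcal/mol in size, the median change of a difference 0.7 kcal/mol; eight in ten differences change by 1.6 kcal/mol or less; ranking is possible in the gas phase for 150 pairs: in the conductor-like model of acetonitrile the ranking comes out the same in 135, opposite in none, too close to call in 15; this pair is part of that count.

On a further pair from this class, no correction is applied: the difference in the gas phase is taken over in the conductor-like model of acetonitrile, and eight times out of ten that misses by 1.6 kcal/mol or less; the ranking is kept in 135 of 150 ranked pairs; for a single reaction energy the median shift is 4.5 kcal/mol, two times the difference's 0.7 kcal/mol or more; whether the continuum model is right in itself, these counts do not say.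

This pair's own difference changes by 2.7 kcal/mol between the two settings, outside the rule's 1.6 kcal/mol; the ranking is the same both times: the trifluoromethyl member lies lower in the gas phase and in the conductor-like model of acetonitrile.

How often such an estimate holds was counted on some computed cases of the class; for further cases it may hold less often.

On the same geometries the more reliable ωB97M-V/def2-TZVP gives gas-phase reaction energies of +24.4 kcal/mol for the trifluoromethyl member and +31.8 kcal/mol for the ethyl member.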